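Which bonds have to be made and broken in this step, `CC(C)(C)[c:7]1o[cH:1][c:6](N)[cH:9]1>>CC(C)(C)[C:7]12O[CH:1]1[C:6](N)=[CH:9]2`? The steps of its class are taken from two public data sets and computed anew: those in which the same pattern of bonds between the same elements forms, breaks and changes in order. Look at the left side. You have a furan, a five-membered ring of one oxygen and four carbons. Walk round it from the oxygen: C7, C9, C6, C1, and back to the oxygen. C7 carries a tert-butyl group and no hydrogen. C9 carries one hydrogen. C6 carries an amino group. C1 carries one hydrogen. Draw the ring with localised double bonds, and C7-C9 and C6-C1 are the double bonds, with C6-C9 the single bond between them. C7 and C1 are the two carbons bonded to the oxygen, and they have no bond to each other.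

What has to happen, then? C7-C1 forms, across the ring, and as drawn no bond breaks. C7-C9 drops to a single bond. C6-C1 drops to a single bond. C6-C9 rises to a double bond. Do the two carbon-oxygen bonds of the ring go? They do not: the oxygen stays bonded to both of its carbons, no atom leaves and no hydrogen moves.

What is new in the product? A three-membered ring of C7, C1 and the oxygen, sharing the new C7-C1 bond with a four-membered carbon ring of C7, C1, C6 and C9. C7 now bears the tert-butyl group, the oxygen, C1 and C9, with no double bond on it. C1 bears the oxygen, C7, C6 and its hydrogen. The amino group stands on C6, one end of the new double bond, and C9 with its hydrogen is the other end.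

Gas phase, electronic energies, barriers from the minimum at the reactant end of the path; the geometries come from B3LYP-D3(BJ)/def2-SVP. From M06-2X/def2-TZVP to ωB97M-V/def2-TZVP this step's barrier goes from 91.1 kcal/mol to 89.9 kcal/mol: by -1.2 kcal/mol. Eight of ten of the 59 steps of its class computed alike show a move between -2.1 kcal/mol and -0.6 kcal/mol, with a median of -1.2 kcal/mol: this step lies inside that span. Add the class's median to a barrier at M06-2X/def2-TZVP: in eight of ten or more of these steps the sum lay within 0.9 kcal/mol of the barrier at ωB97M-V/def2-TZVP; on a next step of the class allow for as much. On this step itself 91.1 kcal/mol with the median added gives 89.9 kcal/mol, 0.0 kcal/mol from the 89.9 kcal/mol at ωB97M-V/def2-TZVP: within that allowance; without the median added the miss is 1.2 kcal/mol; this step is itself among the 59 steps counted.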